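A: Three bonds have to be made or broken in `C[N+:2](C)(C)[N-:3][C:7](=[O:8])[c:9]1cc(F)cc(F)c1>>C[N:2](C)C.Fc1cc(F)c[c:9]([N:3]=[C:7]=[O:8])c1`: C9-N3 forms, while C9-C7 and N3-N2 break.

B: What stands at each end as drawn?

A: On the left stands one molecule: N2 carries three methyl groups and a formal plus charge, and N3 carries a formal minus charge. N3 is bonded to the carbonyl carbon C7, and C7 to C9 of a ring with two fluorine atoms. On the right stand two molecules, `CN(C)C` and `O=C=Nc1cc(F)cc(F)c1`.

B: Where does N3 end up?

A: On the ring carbon C9. C7 stays bonded to N3 and O8, and C7-N3 rises to a double bond.

B: What is this step called?

A: As drawn, from left to right, this step is a Curtius-type rearrangement of an N-acyl aminimide, the carbon group passing from the acyl carbon to nitrogen as the tertiary amine leaves.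

B: So C9 exchanges C7 for N3, and N3 parts from N2 and keeps C7. What do we follow along the path?

A: The three bonds at C9 and N3, and the energy beside them. Barriers are counted from the minimum at the reactant end of the path; unless something else is named they are given in electronic energy, in the gas phase, at B3LYP-D3(BJ)/def2-SVP. By bond order is meant the Wiberg bond order in the IAO basis, by charge the IAO charge.

B: Start with N3: where do its two partners, N2 and C9, stand?

A: In the calculation, 24% into the stretch of the path in which the bonds change, the electronic energy at B3LYP-D3(BJ)/def2-SVP in the gas phase stands at 28.5 kcal/mol above the minimum at the reactant end of the path; C9-N3 is 2.11 Å long (bond order 0.12), C9-C7 is 1.57 Å long (0.81), N3-N2 is 1.89 Å long (0.61).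

B: Where does the transition state lie?

A: The transition state lies at 43% of the stretch of the path in which the bonds change.

B: How high is it?

A: The climb comes out as a 37.0 kcal/mol barrier in electronic energy above the minimum at the reactant end of the path at B3LYP-D3(BJ)/def2-SVP in the gas phase. Next to it stands a 40.8 kcal/mol barrier in electronic energy above the minimum at the reactant end of the path at ωB97M-V/def2-TZVP//B3LYP-D3(BJ)/def2-SVP in the gas phase.

B: How far have the bond changes come at the transition state?

A: Judged by how far the bond changes have come at the transition state, 49% on average (under 40% early, over 60% late), the transition state is central; the per cent of the stretch says where it lies on the way, which is another measure.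

B: Do N3-N2, C9-C7 and C9-N3 change together or one after the other?

A: Along the path N3-N2 changes before C9-N3, and along the path N3-N2 changes before C9-C7.

B: At what point does each one pass the middle of its change?

A: N3-N2 reaches half of its change at 31% of the stretch of the path in which the bonds change; C9-C7 reaches half of its change at 49% of that stretch; C9-N3 reaches half of its change at 51% of that stretch.

B: Now C9 and its bonds to C7 and N3, and N3 with N2: where do they stand further on?

A: Here the calculation finds that 49% into the stretch of the path in which the bonds change, the electronic energy at B3LYP-D3(BJ)/def2-SVP in the gas phase stands at 35.8 kcal/mol above the minimum at the reactant end of the path; C9-N3 is 1.80 Å long (bond order 0.50), C9-C7 is 1.70 Å long (0.49), N3-N2 is 2.24 Å long (0.17). At 49% of that stretch the path is not yet at its end: the energy there lies 61.6 kcal/mol above the minimum at the product end of the path. The step as drawn has a -25.8 kcal/mol reaction energy in electronic energy between the minima at the two ends of the path at B3LYP-D3(BJ)/def2-SVP in the gas phase.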